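`C/[N:1]=[C:6](\C)[O:9][c:4]1ccc(C=O)cc1`

Bonds to make and break, by label: C4-N1 has to be made and C4-O9 has to be broken in `C/[N:1]=[C:6](\C)[O:9][c:4]1ccc(C=O)cc1>>C[N:1]([C:6](C)=[O:9])[c:4]1ccc(C=O)cc1`. The step drawn here, read from left to right, is a Chapman rearrangement.

Left side, `C/[N:1]=[C:6](\C)[O:9][c:4]1ccc(C=O)cc1`: one neutral molecule, an imidate. O9 joins ring carbon C4 of the benzene ring to C6, and a double bond links C6 to N1. Right side, `C[C:6](=[O:9])[N:1](C)[c:4]1ccc(C=O)cc1`: again one neutral molecule, this time a tertiary amide, with C6 doubly bonded to O9 and singly bonded to N1, and with N1 attached straight to the ring at C4. Every atom on the left is there on the right; the connections differ. New on the product side: C4-N1. Gone from it: C4-O9, which leaves O9 bonded to C6 alone. In the drawing, O9-C6 rises to a double bond and C6-N1 drops to a single bond. Around the reacting atoms: C4 is a ring carbon with a formyl group in the para position across the ring, N1 carries a methyl group, and C6 carries a methyl group. The reactant holds one carbonyl group, the formyl one; the product holds two, the formyl one and the new one at O9-C6.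

The class is one in which one molecule becomes another; a reaction energy here is the product side's energy less the reactant side's, taken between the reactant and the product, each at its lowest located minimum; geometries, harmonic frequencies and energies are all computed at B3LYP-D3(BJ)/def2-SVP in the gas phase; 298.15 K, every species an ideal gas at 1 atm. The electronic reaction energy of this step, -20.0 kcal/mol, becomes -18.3 kcal/mol in free energy: the correction amounts to +1.7 kcal/mol. By itself the entropy term is +1.0 kcal/mol: no molecule is gained or lost, so little free motion is traded for vibration or back; the rest of the correction, +0.7 kcal/mol, is zero-point energy and thermal enthalpy. Across all classes, over 14,077 computed steps in which one molecule becomes another (none larger than 26 non-hydrogen atoms), around a median of 0.0 kcal/mol, four in five of the corrections lie from -1.7 kcal/mol to +2.8 kcal/mol; a step of an unknown class can go by its electronic reaction energy alone, give or take 2.8 kcal/mol. Within the class, over 151 counted steps, the correction has its median at +1.0 kcal/mol; +0.4 kcal/mol to +1.9 kcal/mol holds four of five; this step lies inside that range. For a further step of the class: add 1.0 kcal/mol to its electronic reaction energy to obtain the one in free energy; margin 0.9 kcal/mol, that range's farthest reach from its median; the margins told here describe the correction's spread, not the reaction energy's accuracy. Here the rule by the count of molecules leaves -20.0 kcal/mol as it stands, and the calculation gives -18.3 kcal/mol: a gap of 1.7 kcal/mol, inside that rule's margin of 2.8 kcal/mol. By the class's median, -20.0 kcal/mol plus 1.0 kcal/mol, the estimate for this step is -19.0 kcal/mol: a gap of 0.7 kcal/mol to the computed -18.3 kcal/mol, inside the class's margin of 0.9 kcal/mol; on this step the class's rule is the closer of the two.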